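Which groups sit on the reacting atoms as drawn? The reaction is `C[C:8](O)=[O:9].N[CH:6]=O>>C[C:8](O)([OH:9])[C:6](N)=O`. Acetic acid, `C[C:8](=[O:9])O`, has its carboxyl carbon C8 bonded to a methyl group and a hydroxyl group, and O9 is the carbonyl oxygen, joined to C8 by a double bond. Formamide, `N[CH:6]=O`, has C6 bonded to an amino group, to a carbonyl oxygen and to H6, the one hydrogen on that carbon. Both molecules are neutral, with no formal charge on any atom.

The steps of its class are taken from two public data sets and computed anew: those in which the same pattern of bonds between the same elements forms, breaks and changes in order.

Which bonds change, and between which atoms? Two bonds form: C8-C6, a new carbon-carbon bond between the two molecules, and O9-H6. One bond breaks: C6-H6 is lost. C8-O9 drops to a single bond. H6 thus leaves the carbon of formamide and ends on the carbonyl oxygen of the acid, in the same step in which the two carbons are joined.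

Which atoms take no part? The methyl group and the hydroxyl group on C8 stay as drawn, and the amino group and the carbonyl oxygen on C6 stay as well.

What shape do the reacting atoms take at the saddle point? There C8, O9, H6 and C6 form a ring of four atoms.

What is new in the product? Two molecules have become one, `C[C:8](O)([OH:9])[C:6](N)=O`. C8 now bears two hydroxyl groups, one of them new, along with the methyl group and C6. C6 now bears C8 in place of H6, and it remains the carbon of an amide group.

On geometries from B3LYP-D3(BJ)/def2-SVP throughout: electronic energies in the gas phase, with barriers from the separated molecules. At M06-2X/def2-TZVP this step's barrier is 76.6 kcal/mol, at ωB97M-V/def2-TZVP 75.2 kcal/mol: a move by -1.4 kcal/mol. For that change the class's median is +0.6 kcal/mol over 89 steps computed alike; eight of ten lie between -0.9 kcal/mol and +1.2 kcal/mol; this step lies under the lower end of that span. In eight of ten or more of these steps the class's median, added to the barrier at M06-2X/def2-TZVP, gave the barrier at ωB97M-V/def2-TZVP to within 1.5 kcal/mol: on a next step of the class computed alike allow for that much. This step's own sum, 77.2 kcal/mol, misses its barrier at ωB97M-V/def2-TZVP by 2.0 kcal/mol: more than the allowance; with nothing added the two barriers lie 1.4 kcal/mol apart; this step is itself among the 89 steps counted.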